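Problem as set: `[H]/[N:7]=[CH:9]\C.N[CH:4]([OH:5])[CH3:1]>>N[CH:4]=[CH2:1].C[CH:9]([NH2:7])[OH:5]`. How high is the barrier, and is the transition state early, central or late? For the convention, the level is B3LYP-D3/TZVP in the gas phase and the energies are given in electronic energy, unless something else is named; a barrier is counted from the separate reactants, each as the data set optimised it on its own. The energies are the RGD1 data set's own, at B3LYP-D3/TZVP; the set assigned the saddle point to this reaction with a trained classifier and reports no path followed from it at a DFT level; bond orders and charges are ours, at B3LYP-D3(BJ)/def2-SVP on the data set's geometries.

Solution, beginning with the drawn structures. One reactant is `[H]/[N:7]=[CH:9]\C`, with a double bond between N7 and C9. The other is `CC(N)O`, whose carbon C4 bears an amino group, the hydroxyl oxygen O5 and the methyl carbon C1. On the product side stand `[CH2:1]=[CH:4]N` and `CC(N)O`. Setting the two sides next to each other gives the bookkeeping. C1-H1 breaks and C4-O5 breaks. H1-N7 forms and O5-C9 forms. C4-C1 rises to a double bond, and C9-N7 drops to a single bond. The six reacting atoms C1, H1, N7, C9, O5 and C4 close a ring at the saddle point, so both groups are handed over within one cyclic array. The hydroxyl group goes from one carbon to another and the hydrogen goes from the methyl carbon to the nitrogen.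

What would one guess with no numbers at hand? The forecaster reasoned that the amino group on C4 should steady the positive character that builds up there as the carbon-oxygen bond stretches. It thought that this should push the oxygen toward C9 as a nucleophile. The forecaster expected the hydrogen transfer to be the less advanced part, so that C1-H1 should be stretched but under the middle of its breaking. It expected the new bond from oxygen to C9 to be still fairly long. On the energy, the forecaster argued that moving a heavy hydroxyl group between two carbons with no catalyst should be costly, and that the amino group should take a little off that cost.

Now the calculation, question by question. On the height of the climb, the calculation gives a barrier of 48.4 kcal/mol in electronic energy at B3LYP-D3/TZVP in the gas phase (above the separate reactants, each as the data set optimised it on its own). Held against that, the blind forecast of 38.0 kcal/mol for the barrier in electronic energy at B3LYP-D3/TZVP in the gas phase (above the separate reactants, each as the data set optimised it on its own) came out 10.4 kcal/mol too low. The net change is from an imine to its enamine tautomer, and the calculation gives a reaction energy of 1.6 kcal/mol in electronic energy at B3LYP-D3/TZVP in the gas phase (between the molecules of the two sides, each as the data set optimised it on its own). For the way back the calculation gives a 46.8 kcal/mol reverse barrier in electronic energy at B3LYP-D3/TZVP in the gas phase (above the separate products, each as the data set optimised it on its own).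

Next the geometry of the ring. The calculated saddle point has 1.49 Å for H1-N7 and 1.98 Å for O5-C9 and 1.25 Å for C1-H1 and 2.31 Å for C4-O5 at the transition state. On the new bond from oxygen: the forecast of 2.02 Å for O5-C9 came out 0.04 Å too long, which counts as a hit. On the bond from carbon to hydrogen: the forecast of 1.35 Å for C1-H1 came out 0.10 Å too long, which counts as a hit.

How far has each bond come? A note on terms: by bond order is meant the Wiberg bond order in the IAO basis, by charge the IAO charge, at B3LYP-D3(BJ)/def2-SVP on the data set's geometries. For the two breaking bonds, C4-O5 has made 77% of its change in bond order at the transition state, and C1-H1 has made 40% of its change in bond order. For the two forming bonds, O5-C9 has made 41% of its change in bond order, and H1-N7 has made 34% of its change in bond order. Within the pair of breaking bonds, at the transition state, C1-H1 is less advanced than C4-O5. The oxygen is the atom to check for charge, and the calculation gives a charge of -0.77 e on O5 at the transition state, next to a charge of 0.16 e on C4. For the two bonds that change order, the calculation gives a bond order of 1.24 for C4-C1 and a bond order of 1.56 for C9-N7. For the evenness of the ring as a whole the calculation gives a synchronicity of 0.80 at the transition state. On the position, the four forming and breaking bonds have made 48% of their change in bond order on average at the transition state, and the transition state is central.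

Answer: a barrier of 48.4 kcal/mol in electronic energy at B3LYP-D3/TZVP in the gas phase (above the separate reactants, each as the data set optimised it on its own); a central transition state. A second calculation, at the more reliable ωB97M-V/def2-TZVP//B3LYP-D3(BJ)/def2-SVP and with each molecule at its lowest located minimum, gives this step a forward barrier of 56.8 kcal/mol.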